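The part that moves here is the bond joining a carbonyl carbon to an amide nitrogen, and you will follow it through a set of molecules that share this unit. In each the step is a rotation around the carbon-nitrogen bond of an N-aryl amide. On the nitrogen you find a hydrogen and an aromatic ring, and on the carbon you find the carbonyl oxygen and a carbon substituent, whichever drawing you pick. OrbMol v2 (a neural network potential) yielded both energies and geometries.

Look first at `CC(C)c1ccc(/C=C/[C:2]([NH:4][c:5]2nccn2C)=[O:1])cc1`, molecule A. C2 carries O1 and an alkene chain that ends in a benzene ring with an isopropyl group, while N4 carries H4 and, through C5, an imidazole ring with a methyl group on its nitrogen. Which atom keeps the oxygen company? The side of O1 of molecule A is held by C5 at the start and by H4 at the end. What does the axis itself do? At the transition state C2-N4 of molecule A comes to 1.46 Å; it is 1.38 Å at the start and 1.38 Å at the end. What else moves? N4-C5 of molecule A turns as well on the way.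

Now take `n1n[c:8]([nH:11]n1)[NH:7][C:9]([c:13]1c(c(c2c([o:12]1)ccc(c2)C)=O)-c1ccccc1)=[O:6]`, molecule B. C9 hangs on C13 of a chromone ring system that also bears a phenyl group and a methyl group, and N7 carries H7 and, through C8, a tetrazole ring. O12 is the ring oxygen bonded to C13, and H11 sits on the tetrazole nitrogen bonded to C8. C8 and H7 of molecule B trade places: C8 is on the side of O6 at the start, H7 at the end. C9-N7 of molecule B reads 1.45 Å at the saddle, against 1.37 Å at the start and 1.37 Å at the end. What happens around the amide? The contact H7···O12 of molecule B is 2.2 Å at the start, 3.6 Å in the transition state and 4.0 Å at the end, and at the saddle point the distance H11···O6 of molecule B comes to 3.4 Å; it is 2.2 Å at the start and 4.5 Å at the end. C13-C9 of molecule B turns as well on the way, and N7-C8 of molecule B turns as well on the way.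

Last comes `C1[C@@H](O)[C@H](n2c3ncn[c:18](c3nc2)[NH:14][C:16](=[O:19])[CH2:17]C)O[C@@H]1CO`, molecule C. C16 carries O19 and an ethyl group through C17, and N14 carries H14 and, at C18, a purine ring system with a sugar ring on its imidazole nitrogen. The side of O19 of molecule C is held by H14 at the start and by C18 at the end. C16-N14 of molecule C is 1.40 Å at the start, 1.46 Å at the transition state and 1.40 Å at the end. Which bonds join in? The group joined through C17-C16 of molecule C turns as well, and a turn about N14-C18 of molecule C comes with the motion. Each molecule has a single located transition state here, and others may exist.

How do the barriers rank? Barriers start from the starting form, in gas-phase electronic energy. Begin with the drawing you saw last, where you find a barrier of 6.8 kcal/mol for molecule C. Each barrier comes from one starting conformer only. Next you meet a climb of 14.5 kcal/mol to the saddle point for molecule A, and after it you reach a barrier of 21.7 kcal/mol for molecule B. From the lowest barrier to the highest the order is molecule C, molecule A, molecule B.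

Where do the end points sit? The second minimum of molecule A sits 1.3 kcal/mol above the first, and counted from the start, the final form of molecule B is 5.6 kcal/mol higher. OrbMol v2 imitates ωB97M-V in def2-TZVPD. End minus start of molecule C comes to 0.5 kcal/mol, and the two count as level. These are different molecules, so a gap in barrier need not come from the axis alone.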